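Which bonds have to be made and which broken, named by their atom labels, in `CC(C)(C)Oc1ccc(-[c:3]2[n:6][s:4][c:7](=O)[o:5]2)o1>>CC(C)(C)Oc1ccc([C:3]#[N+:6][S-:4])o1.O=[C:7]=[O:5]`?

The step drawn here, read from left to right, is a loss of carbon dioxide from a 1,3,4-oxathiazol-2-one to a nitrile sulfide.

C3-O5 and S4-C7 break, and no pair of atoms that stand apart on the left is joined on the right. Both broken bonds belong to one ring, whose atoms run C3, N6, S4, C7, O5 and back to C3. Cutting them divides that ring into two fragments: C3, N6 and S4 in one, C7 and O5 in the other.

What is the molecule on the left? It has two five-membered rings joined by a single bond. One ring holds sulfur, nitrogen, oxygen and two carbons; the other is a furan.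

What sits at the reacting atoms? C7 carries an unlabelled oxygen as a carbonyl group, beside its ring neighbours S4 and O5. C3 carries the furan ring, attached through a carbon next to the furan oxygen. The other carbon next to that oxygen bears a tert-butoxy group.

What stands on the right? One product is carbon dioxide, `O=[C:7]=[O:5]`, in which C7 holds O5 and the former carbonyl oxygen, and C7-O5 rises to a double bond. The other is the nitrile sulfide `CC(C)(C)Oc1ccc([C:3]#[N+:6][S-:4])o1`. There C3-N6 is drawn as a triple bond, N6 has a formal positive charge, and S4 is a terminal atom with a formal negative charge.

The energies are electronic, in the gas phase; both levels are run on one set of geometries, from B3LYP-D3(BJ)/def2-SVP; by reaction energy is meant the difference between the separate, relaxed molecules of the two sides. For this step the calculation gives a reaction energy of 9.0 kcal/mol at B3LYP/def2-SVP and of 13.7 kcal/mol at B3LYP-D3(BJ)/def2-SVP: the reaction energy shifts by +4.7 kcal/mol. Within the class, over 261 counted steps, the shift has a median of +4.8 kcal/mol, eight of ten from +4.5 kcal/mol to +5.3 kcal/mol; this step is among those counted and lies inside that span. Given a further step of the class, the reaction energy at B3LYP-D3(BJ)/def2-SVP is estimated as the one at B3LYP/def2-SVP plus 4.8 kcal/mol; the margin is 0.5 kcal/mol (how far the span above reaches from its median); such a margin covers the move from one level to the other and says nothing of the error left at the second. For this step the rule yields 9.0 kcal/mol plus 4.8 kcal/mol, that is 13.8 kcal/mol; the calculation at B3LYP-D3(BJ)/def2-SVP has 13.7 kcal/mol, a gap of 0.1 kcal/mol, inside the margin.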